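Notes to self on this step. The forecaster saw the structures, the bonds that change, the level and the medium, and it saw no number of the calculation. The step as drawn: `C[C:4]1=[CH:9][C@H:11]2[C:6](=O)[O:8][C@@H:1]1[C:7](c1ccccc1)=[CH:5]2>>O=[C:6]=[O:8].C[c:4]1[cH:1][c:7](-c2ccccc2)[cH:5][cH:11][cH:9]1`.

As drawn, from left to right, this step is a retro-Diels-Alder loss of carbon dioxide from the bicyclic adduct of a 2-pyrone and an alkyne.

Reading the labels first. In the reactant, C4 carries the methyl group and is double-bonded to C9. C7 carries the phenyl group and is double-bonded to C5. The ester bridge, made of C6 with its carbonyl oxygen and O8, spans C11 and C1. C11-C6 and C1-O8 break. The ring carbons C1, C4, C9, C11, C5 and C7 stay joined and end up as the benzene ring of the product, with the methyl group on C4 and the phenyl group on C7.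

Now the forecast. The forecaster reasoned that the new benzene ring and the loss of a very stable small molecule should make the step strongly exergonic. It concluded that the transition state should be early, with both bonds only moderately stretched. The forecaster judged C1-O8 to be the weaker bond, and it expected that bond to stretch further than C11-C6. The forecaster assumed that C11-C6 started from a shorter, stronger bond, but was mistaken about the length, since a carbon-carbon single bond is normally longer than a carbon-oxygen one. It reasoned that the phenyl-bearing alkene next to C1 should help to delocalize developing positive character there. On the energy, the forecaster reasoned that the benzene ring in the product should bring the barrier well beneath that of an ordinary all-carbon adduct.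

Now the calculation, geometry first. The optimised reactant has C11-C6 at 1.55 Å at the reactant end of the path and C1-O8 at 1.46 Å. The saddle point of the path has C11-C6 at 1.75 Å at the transition state. The forecast of 2.10 Å for C11-C6 is 0.35 Å longer than the calculated value. Turning to the carbon-oxygen bond, the same structure has C1-O8 at 1.93 Å. The forecast of 2.25 Å for C1-O8 is 0.32 Å longer than the calculated value.

Next, how far the bonds have come. By bond order is meant the Wiberg bond order in the IAO basis, by charge the IAO charge, at B3LYP-D3(BJ)/def2-SVP. In those terms the two bridge bonds show a C11-C6 bond order of 0.65 at the transition state and a C1-O8 bond order of 0.45. Around C11, the ring bonds show a C11-C5 bond order of 1.11 and a C11-C9 bond order of 1.10. Around C1, the ring bonds show a C7-C1 bond order of 1.14 and a C1-C4 bond order of 1.15. The two drawn ring double bonds stand at a C5-C7 bond order of 1.63 and a C9-C4 bond order of 1.68. On the departing fragment the structure has an O8-C6 bond order of 1.40. C11-C6 stands at 29% of its change in bond order, and C1-O8 stands at 50% of its change in bond order. Along the path the bonds change in one stage, and the calculation assigns a synchronicity of 0.73 at the transition state. The two breaking bonds have made 39% of their change in bond order on average at the transition state. The blind forecast that the transition state would be early holds: the saddle point is early.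

Energies come last in these notes: energies are given in free energy (harmonic, 1 atm) at PBE0-D3(BJ)/def2-TZVP//B3LYP-D3(BJ)/def2-SVP in the gas phase, unless something else is named, and a barrier is counted from the minimum at the reactant end of the path. The calculation reports a reaction energy of -51.4 kcal/mol in free energy (harmonic, 1 atm) between the minima at the two ends of the path at PBE0-D3(BJ)/def2-TZVP//B3LYP-D3(BJ)/def2-SVP in the gas phase. The climb to the saddle point comes out as a barrier of 15.9 kcal/mol in free energy (harmonic, 1 atm) above the minimum at the reactant end of the path at PBE0-D3(BJ)/def2-TZVP//B3LYP-D3(BJ)/def2-SVP in the gas phase. The blind forecast of 25.0 kcal/mol for the barrier in free energy (harmonic, 1 atm) above the minimum at the reactant end of the path at PBE0-D3(BJ)/def2-TZVP//B3LYP-D3(BJ)/def2-SVP in the gas phase lies 9.1 kcal/mol over the calculated value.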